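Seeing `CC(Cl)=[C:6]=[O:9].CC(C)[C:3](C)=[C:5]=O>>C/C(Cl)=[C:6]1/[O:9][C:5](=O)[C@@:3]1(C)C(C)C`, the forecaster thought of one step that would close a four-membered ring through two new bonds, with those two bonds forming very unevenly. As drawn, from left to right, this step is a [2+2] cycloaddition of two ketenes to a 4-alkylidene beta-lactone (the diketene type). Partner A is `CC(Cl)=[C:6]=[O:9]`, which bears C6 and O9, and partner B is `C[C:3](=[C:5]=O)C(C)C`, which bears C3 and C5.

Start with what the drawing shows. In partner A, C6 is double-bonded to O9 and also to the carbon that bears the chlorine and a methyl group. In partner B, C3 bears a methyl and an isopropyl group and is double-bonded to C5, and C5 carries the other oxygen. The ring consists of C3, C5, O9 and C6. C3-C6 forms and C5-O9 forms, while C3-C5 drops to a single bond and C6-O9 drops to a single bond. In the drawn ring, C5 keeps its outer oxygen as a carbonyl group, and C6 keeps its double bond to the carbon with the chlorine, now outside the ring.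

The forecaster reasoned that the chlorine next door would make C6 the better electrophile of the two central ketene carbons. It expected C3 to be the electron-rich end of partner B. C3 should therefore attack C6, and that bond should run ahead at the transition state. The forecaster pictured O9 only starting to lean toward C5, with that carbon-oxygen bond staying long. The forecaster assumed that ketenes of this sort would couple slowly without a catalyst. It expected the methyl and isopropyl groups on C3 to get in the way of the new carbon-carbon bond. The chlorine should make up for this only in part. From this the forecaster inferred a figure for the barrier above the complex of the two partners. The forecaster judged that one bond partly made and the other scarcely started would mean a central transition state.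

Now for the computed structures. One of them carries a single imaginary frequency of 164i cm-1. On C3-C6 the calculation has a C3-C6 distance of 1.52 Å at the product end of the path and a C3-C6 distance of 1.71 Å at the transition state. The forecast of 2.10 Å for C3-C6 came out 0.39 Å too long. For C5-O9 the optimised structures show a C5-O9 distance of 1.39 Å at the product end of the path and a C5-O9 distance of 2.51 Å at the transition state. The forecast of 2.55 Å for C5-O9 came out 0.04 Å too long, which counts as a hit.

What does it cost to reach that shape? Energies enter here, and what follows is electronic energy at ωB97M-V/def2-TZVP on geometries from B3LYP-D3(BJ)/def2-SVP in the gas phase wherever nothing else is named, with each barrier counted from the complex of the two partners. Bending each ketene has its price: the electronic distortion energy of partner A at B3LYP-D3(BJ)/def2-SVP in the gas phase, 34.7 kcal/mol, is larger than that of partner B, 16.1 kcal/mol. Set against that cost is the attraction between the pair, and the 34.7 kcal/mol of electronic energy to distort partner A, the 16.1 kcal/mol of electronic energy to distort partner B and the electronic interaction energy of -35.9 kcal/mol between them add up to the barrier of 14.9 kcal/mol in electronic energy above the separated molecules at B3LYP-D3(BJ)/def2-SVP in the gas phase. Starting from the pair already in contact, the climb comes out as a 20.8 kcal/mol barrier in electronic energy above the complex of the two partners at ωB97M-V/def2-TZVP//B3LYP-D3(BJ)/def2-SVP in the gas phase. The blind forecast of 28.0 kcal/mol for the barrier in electronic energy above the complex of the two partners at ωB97M-V/def2-TZVP//B3LYP-D3(BJ)/def2-SVP in the gas phase came out 7.2 kcal/mol too high. For the whole step the calculation has a reaction energy of -35.1 kcal/mol in electronic energy between the minima at the two ends of the path at ωB97M-V/def2-TZVP//B3LYP-D3(BJ)/def2-SVP in the gas phase.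

The frontier orbitals of the pair come next: the gap from the HOMO of partner A to the LUMO of partner B at B3LYP-D3(BJ)/def2-SVP, 5.5 eV, is larger than the gap from the HOMO of partner B to the LUMO of partner A at B3LYP-D3(BJ)/def2-SVP, 4.0 eV. Judging how far the electrons and the bonds have moved needs a yardstick, and by bond order is meant the Wiberg bond order in the IAO basis, by charge the IAO charge, at B3LYP-D3(BJ)/def2-SVP. On charge, partner B has given up 0.48 e of charge at the transition state. Of the two new bonds, the optimised structure carries a C3-C6 bond order of 0.67 at the transition state and a C5-O9 bond order of 0.10. The two double bonds of the starting ketenes stand at a C3-C5 bond order of 1.19 and a C6-O9 bond order of 1.49. Measured against the full change, C3-C6 has made 69% of its change in bond order, and C5-O9 has made 10% of its change in bond order. Across the pair, the two forming bonds have made 40% of their change in bond order on average, with a synchronicity of 0.25 at the transition state. The blind forecast that the transition state would be central does not hold: the transition state is early.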